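Before I look at any energy, I want to see what is attached to the carbons that will react. Take the chloro member as drawn: `Cl/[CH:6]=[CH:2]/[CH:8]=[CH2:7].O=C1OCC[C:4]1=[CH2:3]>>O=C1OCC[C@@:4]12[C@H:6](Cl)[CH:2]=[CH:8][CH2:7][CH2:3]2`. The diene `Cl/[CH:6]=[CH:2]/[CH:8]=[CH2:7]` is a chain of four carbons, C6, C2, C8 and C7, with a chlorine on C6 and a plain methylene end at C7. The dienophile `O=C1OCC[C:4]1=[CH2:3]` is a five-membered ring ester. Its methylene, C3, hangs off the ring carbon C4, and C4 is bonded directly to the ring carbonyl carbon.

Two new single bonds form, C7-C3 and C6-C4, and the reacting atoms close a ring of six atoms. In the product, C4 is a spiro centre, shared by the ring ester and a new six-membered ring. Going by the drawing, C3-C4 drops to a single bond, C7-C8 drops to a single bond, C2-C6 drops to a single bond, and C8-C2 rises to a double bond. All of this is common to the four members, and the dienophile is the same in each.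

What changes is one group, and it sits right on a reacting atom: C6, the end of the diene that bonds to C4. Besides the chloro diene there are the bromo diene `[CH2:7]=[CH:8]/[CH:2]=[CH:6]/Br`, the methyl diene `[CH2:7]=[CH:8]/[CH:2]=[CH:6]/C` and the nitro diene `[CH2:7]=[CH:8]/[CH:2]=[CH:6]/[N+](=O)[O-]`. I sort them by the atom bonded to C6. The chloro and bromo members have a halogen there, the methyl member has a carbon, and the nitro member has a nitrogen, drawn with a formal plus charge beside an oxygen with a formal minus charge. In each product the group stays on C6, and C6 stands between the spiro centre C4 and C2.

That gives me two plain questions. Does swapping the group on C6 change the height of the climb? Does it change the energy released once the ring is closed?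

I need a common footing for the energies: the setting, unless another is named: electronic energy, ωB97M-V/def2-TZVP//B3LYP-D3(BJ)/def2-SVP, the gas phase, with a barrier measured from the separated molecules. Across the four dienes, in rising order of the barrier in electronic energy above the separated molecules at ωB97M-V/def2-TZVP//B3LYP-D3(BJ)/def2-SVP in the gas phase: the nitro member, 16.7 kcal/mol, and the methyl member, 16.9 kcal/mol, and the bromo member, 17.1 kcal/mol, and the chloro member, 17.1 kcal/mol, about the same. The spread comes out as a range of 0.4 kcal/mol between the lowest and the highest value of the barrier in electronic energy above the separated molecules at ωB97M-V/def2-TZVP//B3LYP-D3(BJ)/def2-SVP in the gas phase in the series. Beside it stands a range of 1.5 kcal/mol between the lowest and the highest value of the barrier in electronic energy above the separated molecules at B3LYP-D3(BJ)/def2-SVP in the gas phase in the series.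

Now the energy of the whole change, from the two starting molecules to the closed ring. For the same four members, in rising order of the reaction energy in electronic energy between the separate, relaxed molecules of the two sides at ωB97M-V/def2-TZVP//B3LYP-D3(BJ)/def2-SVP in the gas phase: the chloro member, -48.7 kcal/mol, and the bromo member, -48.5 kcal/mol, about the same; the nitro member, -47.0 kcal/mol, and the methyl member, -46.1 kcal/mol, about the same.

Next I want to see the structure at the top of the climb, and for that I need bond orders and charges. Bond orders are Wiberg bond orders in the IAO basis and charges are IAO charges, at B3LYP-D3(BJ)/def2-SVP. Where on the path does the top lie? In the calculation, the transition state is early in all four members.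

How far have the two new bonds come? On average the two forming bonds stand at 35% of their change in bond order at the transition state of the chloro member, and on average the two forming bonds stand at 35% of their change in bond order at the transition state of the bromo member. On average the two forming bonds stand at 36% of their change in bond order at the transition state of the methyl member, and on average the two forming bonds stand at 34% of their change in bond order at the transition state of the nitro member.

Which of the two new bonds has come further in each member? C7-C3 is further along than C6-C4 at the transition state of the chloro member, and at the transition state of the bromo member, C7-C3 is further along than C6-C4. At the transition state of the methyl member, C7-C3 is further along than C6-C4, and C7-C3 is further along than C6-C4 at the transition state of the nitro member.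

A distance is something I can picture, so I take the bond between the two methylene ends. The optimised halogen structures have a C7-C3 distance of 2.06 Å at the transition state of the chloro member and a C7-C3 distance of 2.05 Å at the transition state of the bromo member. The other two dienes give a C7-C3 distance of 2.02 Å at the transition state of the methyl member and a C7-C3 distance of 2.08 Å at the transition state of the nitro member.

How evenly do the two bonds change? For the halogen pair the calculation has a synchronicity of 0.69 at the transition state of the chloro member and a synchronicity of 0.69 at the transition state of the bromo member. The other two dienes give a synchronicity of 0.64 at the transition state of the methyl member and a synchronicity of 0.68 at the transition state of the nitro member.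

That leaves the charges, beginning with the carbon that bears the varied group. What does C6 carry at the top of the climb? In rising order of the charge on C6 at the transition state: the bromo member, -0.20 e; the chloro member, -0.14 e; the nitro member, -0.11 e, and the methyl member, -0.09 e, about the same.

Then I look across the forming bond to the ring carbon of the dienophile. In rising order of the charge on C4 at the transition state: the bromo member, -0.07 e, and the chloro member, -0.07 e, and the methyl member, -0.07 e, about the same; the nitro member, -0.04 e.

And what about the methylene end of the diene, at the far end of the chain from the group? In rising order of the charge on C7 at the transition state: the methyl member, -0.25 e, and the bromo member, -0.24 e, and the chloro member, -0.24 e, about the same; the nitro member, -0.21 e.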